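Start with the drawing and read off what sits where: `c1ccc([C:5]#[N+:7][S-:4])cc1.C/[CH:1]=[CH:2]/c1ccoc1>>C[C@@H:1]1[S:4][N:7]=[C:5](c2ccccc2)[C@H:2]1c1ccoc1`. On one side you have `[S-:4][N+:7]#[C:5]c1ccccc1`, with a phenyl group on C5 and the chain C5, N7, S4 running out to the sulfur. On the other side you have `C/[CH:1]=[CH:2]/c1ccoc1`, with a double bond between C1 and C2. C1 carries a methyl group. C2 carries a 3-furyl ring. Which bonds must form? S4-C1 and C5-C2, while C2-C1 drops to a single bond and C5-N7 drops from a triple to a double bond.

Now the one change. In the second member, the 3-furyl ring on C2 is swapped for a methyl group, and the alkene becomes `C/C=C/C`. Where does that swap sit? Directly on an atom that gains a bond.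

What would you forecast from the structures alone? The forecaster reasoned that a methyl group would be only a weak donor and would offer nothing by conjugation. A flat 3-furyl ring should raise the occupied orbital of the alkene and lower its empty orbital. Whichever orbital pairing mattered, the gap should shrink and the interaction should strengthen. The forecaster expected the 3-furyl member to have the lower barrier, and it guessed a figure for the gap.

The level is ωB97M-V/def2-TZVP//B3LYP-D3(BJ)/def2-SVP in the gas phase, the energies are given in electronic energy and a barrier is counted from the separated molecules, unless something else is named. The blind forecast that the 3-furyl member would have the lower barrier holds: the barrier in electronic energy above the separated molecules at ωB97M-V/def2-TZVP//B3LYP-D3(BJ)/def2-SVP in the gas phase for the 3-furyl member, 8.4 kcal/mol, is lower than that for the methyl member, 11.4 kcal/mol. On the size of the effect, the blind forecast of 3.0 kcal/mol for the gap by which the 3-furyl member would lie below the other, both barriers taken in electronic energy above the separated molecules at ωB97M-V/def2-TZVP//B3LYP-D3(BJ)/def2-SVP in the gas phase, came out exactly right, which counts as a hit. With the swap on C2, the barrier in electronic energy above the separated molecules at ωB97M-V/def2-TZVP//B3LYP-D3(BJ)/def2-SVP in the gas phase of the 3-furyl member lies 3.0 kcal/mol below that of the methyl member.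

Now look inside each transition state. What do you ask about first? The atom that carries the change is C2, and its bonding partner is C5. Charges are IAO charges and bond orders are Wiberg bond orders in the IAO basis, at B3LYP-D3(BJ)/def2-SVP. In the calculation, the 3-furyl member shows -0.17 e on C2 at the transition state of the 3-furyl member and 0.12 e on C5. The methyl member shows -0.15 e on C2 at the transition state of the methyl member and 0.10 e on C5.

How far have the forming bonds come? At the transition state of the 3-furyl member, S4-C1 and C5-C2 are about equally far along. Where on the path do you stand? The transition state is early in both members. Turn now to the sulfur end and to the evenness of the bond changes: the two members are about the same in the mean share of their change in bond order that the two forming bonds have made, the charge on S4, the charge on C1 and the synchronicity, all at the transition state.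

Where does the step end? The reaction energy in electronic energy between the separate, relaxed molecules of the two sides at ωB97M-V/def2-TZVP//B3LYP-D3(BJ)/def2-SVP in the gas phase for the methyl member, -51.7 kcal/mol, is lower than that for the 3-furyl member, -49.8 kcal/mol. Finally, take the two barriers once more: the barrier in electronic energy above the separated molecules at B3LYP-D3(BJ)/def2-SVP in the gas phase for the methyl member, 6.6 kcal/mol, is higher than that for the 3-furyl member, 5.0 kcal/mol.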